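`Cc1cc(C2CC2)c[n:4]c1.C[C:3](=[O:7])[O:9][OH:2]`

Read as drawn, the reacting nitrogen N4 sits in a pyridine ring with a ring carbon bearing only hydrogen on either side, and the methyl group and the cyclopropyl group stand on ring carbons that are not joined to N4. The partner is a peracid: the terminal oxygen O2 carries H2 and is joined to O9, O9 is joined to the carbonyl carbon C3, and C3 carries the doubly bonded O7 and a methyl group. The step as drawn is `Cc1cc(C2CC2)c[n:4]c1.C[C:3](=[O:7])[O:9][OH:2]>>Cc1cc(C2CC2)c[n+:4]([O-:2])c1.C[C:3]([OH:7])=[O:9]`. The step drawn here, read from left to right, is an oxidation of a pyridine at nitrogen to its N-oxide by a peracid.

The structures fix the bookkeeping: N4-O2 forms, H2-O7 forms, O2-H2 breaks and O2-O9 breaks. In the drawing, C3-O7 drops to a single bond and O9-C3 rises to a double bond.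

The forecaster pictured the lone pair on N4 attacking O2, with O2-O9 breaking and H2 passing to O7 in the same motion. The forecaster reasoned that the methyl and cyclopropyl groups would make N4 somewhat more nucleophilic, and that the peroxide bond would be weak. The forecaster inferred a barrier from these features. The forecaster argued that the nucleophile would have to push into the antibonding region of O2-O9, so that bond should change before O2-H2. It reasoned that a strongly exothermic oxygen transfer should pass through an early transition state. The forecaster concluded that the path should run in one stage, with no intermediate and no second saddle.

Now the path itself, taken from the reactant end. By bond order is meant the Wiberg bond order in the IAO basis, by charge the IAO charge. The setting, unless another is named: electronic energy, B3LYP-D3(BJ)/def2-SVP, the gas phase, with a barrier measured from the complex of the two partners.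

Around O2, the point at 23% of the stretch of the path in which the bonds change has an electronic energy at B3LYP-D3(BJ)/def2-SVP in the gas phase of 24.4 kcal/mol above the complex of the two partners, with 1.98 Å for N4-O2 (bond order 0.29), 1.68 Å for H2-O7 (0.13), 1.00 Å for O2-H2 (0.73), 1.72 Å for O2-O9 (0.65).

Where does the transition state lie? The transition state lies at 41% of the stretch of the path in which the bonds change. The blind forecast that the transition state would be early holds: early or late is judged here by the bond orders: on average the four forming and breaking bonds have come 28% of their way at the transition state (early under 40%, late over 60%), which makes it early; the place on the way, in per cent of the stretch, is a second measure.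

For the height of this transition state the calculation gives a barrier that comes to 31.1 kcal/mol in electronic energy above the complex of the two partners at ωB97M-V/def2-TZVP//B3LYP-D3(BJ)/def2-SVP in the gas phase. The path's own energies carry a barrier that comes to 26.2 kcal/mol in electronic energy above the complex of the two partners at B3LYP-D3(BJ)/def2-SVP in the gas phase. The blind forecast of 21.0 kcal/mol for the barrier in electronic energy above the complex of the two partners at B3LYP-D3(BJ)/def2-SVP in the gas phase lies 5.2 kcal/mol under the calculated value.

Do the bonds change together or one after the other? The blind forecast that the path would run in one stage holds: along the path the bonds change in one stage. As to the sequence, the forecast that O2-O9 would change before O2-H2 along the path holds: along the path O2-H2 lags behind O2-O9. O2-O9 has made half of its change by 39% of the stretch of the path in which the bonds change, and O2-H2 has made half of its change by 89% of that stretch.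

With the eye on H2, the point at 99% of the stretch of the path in which the bonds change has an electronic energy at B3LYP-D3(BJ)/def2-SVP in the gas phase of 5.3 kcal/mol below the complex of the two partners, with 1.37 Å for N4-O2 (bond order 1.13), 1.09 Å for H2-O7 (0.62), 1.47 Å for O2-H2 (0.24), 2.32 Å for O2-O9 (0.02). The path goes on beyond the point at 99% of that stretch: the energy there is still 26.4 kcal/mol above the minimum at the product end of the path. The calculation finds a reaction energy of -31.7 kcal/mol in electronic energy between the minima at the two ends of the path at B3LYP-D3(BJ)/def2-SVP in the gas phase.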